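Nothing here is taken on trust, and the drawings come before anything else: the first reaction is `[H]/N=[C:10]1/CO[C@H:1](C)[O:13]1>>[H]/N=[CH:10]/CO[C:1](C)=[O:13]` and the second reaction is `C[C:4](=[CH2:5])[NH:11][CH2:12][CH2:9]O>>C/[C:4]([CH2:5][CH2:9]O)=[NH+:11]/[CH2-:12]`. When a ring that opens while a hydrogen crosses it is set against an open chain in which a carbon shifts from one neighbour to another, which of the two has the higher barrier in electronic energy, which in free energy, and is it the same reaction both times?

Begin with the first reaction and check what its reactant really contains. Going round the ring, one meets C10, a methylene group, an oxygen, C1 and O13, and O13 is bonded back to C10: a ring of five atoms with two ring oxygens. C10 bears an imine group outside the ring, doubly bonded to a nitrogen that holds one hydrogen. C1 bears a methyl group and the hydrogen H1, and both ring oxygens are bonded to it. The hydrogens of this molecule sit on the nitrogen, the methylene group, the methyl group and C1. Now the changes, one by one. C1-H1 breaks. C10-H1 forms. C10-O13 breaks, and the ring is open. C1-O13 rises to a double bond. The reacting atoms C1, H1, C10 and O13 form a ring of four atoms at the transition state. What stands at the end is an open chain. C10 holds the former H1 and the imine group and is joined to the methylene group; the methylene group is joined to the oxygen, the oxygen to C1, and C1 holds the methyl group and the carbonyl oxygen O13. That end of the chain is an ester group, which the reactant lacks.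

Turn to the second reaction, whose reactant is an open chain. C4 bears a methyl group, the nitrogen N11 and a double bond to the methylene carbon C5. N11 holds one hydrogen and is bonded to the methylene carbon C12; C12 is bonded to the methylene carbon C9, and C9 carries a hydroxyl group. The hydrogens of this molecule sit on the methyl group, C5, N11, C12, C9 and the hydroxyl oxygen. The bond C9-C12 breaks and the bond C9-C5 forms. C9 crosses with its hydroxyl group from C12 to C5. C4-C5 drops to a single bond. At the end C4 is doubly bonded to N11, N11 carries a plus charge and still holds its hydrogen, and C12 is a methylene end with a minus charge. What is new here is a pair of opposite formal charges and a hydroxyl group that hangs on a two-carbon chain from C4.

Read side by side, the drawings part in several ways. The first reactant holds a ring and the second holds none. The first product is drawn with no formal charges and the second with two. The first reactant has its carbon-nitrogen double bond from the start, and the second reactant has a carbon-carbon double bond and shows a carbon-nitrogen double bond at the end. Both products are open chains that contain oxygen.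

Held side by side, a hydrogen crosses in one drawing and a carbon in the other: one or more of the bonds that form or break in the first reaction end at a hydrogen atom, in the second reaction none does; both start from one molecule and end as one; the two are paired because their electronic barriers lie within 5.0 kcal/mol, their heavy atoms within three, they share no molecule and are not of one class. The drawings name the bonds that change and stop there; the size of anything has to come from the calculation. All barriers here stand at ωB97M-V/def2-TZVP on geometries from B3LYP-D3(BJ)/def2-SVP in the gas phase; each barrier is counted from the minimum at the reactant end of the path. A frequency calculation at B3LYP-D3(BJ)/def2-SVP gives the zero-point and thermal terms; the temperature is 298.15 K. For the first reaction, in kcal/mol: 83.0 in electronic energy, 77.2 with zero-point energy, 77.7 as an enthalpy, 76.9 as a free energy (harmonic, 1 atm), 76.9 as a free energy (low modes after Grimme, 1 M). From electronic energy to free energy, the second reaction's barrier in kcal/mol reads 81.4 (electronic energy), 78.7 (zero-point energy added), 78.6 (enthalpy), 80.1 (free energy, harmonic, 1 atm), 79.2 (free energy, low modes after Grimme, 1 M). A move of the standard state from 1 atm to 1 M changes neither free-energy barrier: one species goes in and one saddle point comes out in each reaction. The low modes' treatment after Grimme moves the first reaction's barrier by about -0.1 and the second's by about -0.9 kcal/mol in the last step, apart from the standard state.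

In electronic energy the first reaction's barrier is the higher by 1.6 kcal/mol; in free energy (low modes after Grimme, 1 M) the second reaction's is, by 2.3 kcal/mol: the order has turned round. Zero-point energy changes the first reaction's barrier less the second's by -3.1, the step to enthalpy by +0.6, the step to free energy by -2.3 and the last step by +0.9 kcal/mol; a plus raises the first reaction's barrier against the second's. Of the four steps zero-point energy moves the gap most; among pairs of this kind (a hydrogen at the changing bonds in one reaction alone; both from one molecule to one) chosen as this one is, computed alike, in which one step leads at all, it is that step in 74 of every 100; what zero-point energy gives, the last step takes back in part. Zero-point energy shifts the first reaction's barrier by -5.8 and the second reaction's by -2.7 kcal/mol; the lower of the two steps is the first reaction's.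

In the ring as drawn, C1-H1 joins H1 to the carbon that lies between the two ring oxygens and bears the methyl group. The drawings show seven bonds to hydrogen at the start of the first reaction and eleven at the start of the second. The first reaction has seven modes above 2,500 cm-1 in the reactant and six at the saddle point; the second has eleven and eleven; in both the first count equals the number of bonds to hydrogen atoms; the first reaction has one such mode fewer at its saddle point and one bond to hydrogen that breaks, C1-H1; the second reaction has none fewer and none that breaks. Of the two zero-point steps the modes above 2,500 cm-1 give -4.0 in the first reaction and +0.3 kcal/mol in the second, the lower in the first reaction; all other modes together give -1.8 in the first and -3.0 kcal/mol in the second. The zero-point step is the lower where a hydrogen is among the atoms whose bonds form or break, as in 79 of 100 pairs of this kind; here every pair of the kind is counted, whichever step leads, and only the two zero-point steps are compared. The modes above 2,500 cm-1 are the stretches of the bonds to hydrogen; in the first reaction the hydrogen whose bond breaks has no such stretch at the saddle point, and that stretch's zero-point energy comes off the barrier; all other modes together close again 1.2 kcal/mol of the gap of 4.3 kcal/mol that the modes above 2,500 cm-1 put between the two zero-point steps.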